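`[C@H]1(C(C(=O)c2c(O1)cc(O)cc2O)=O)c1cc(O)c(c(OC[CH:8]=[CH2:7])[c:2]1)O`

A: How does this molecule close its new ring?

B: Which atom of the allyl group bonds to C2, and how high is the barrier to that bond? Begin with the drawing: `[C@H]1(C(C(=O)c2c(O1)cc(O)cc2O)=O)c1cc(O)c(c(OC[CH:8]=[CH2:7])[c:2]1)O>>C1[C@H:8]([CH2:7])[c:2]2c(c(c(cc2[C@@H]2C(C(c3c(O2)cc(O)cc3O)=O)=O)O)O)O1`.

In the reactant, C2 is a ring carbon with an unpaired electron and no hydrogen. One of its ring neighbours bears the bicyclic substituent, and the other bears the ether oxygen of the allyl group. A methylene joins that oxygen to C8, and C8 is double-bonded to the terminal carbon C7. Two hydroxy groups stand on the same ring, neither of them on a neighbour of C2.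

Now compare the two drawings. C8-C2 forms, and C7-C8 turns into a single bond. In the product the unpaired electron is drawn on C7, a methylene end attached to C8.

The step is an attack of an aryl radical on an allyl group that makes a five-membered ring.

What does the transition state look like? How close are C8 and C2 there, and how much has the double bond stretched? The computation gives C8-C2 at 2.30 Å in the transition structure and C7-C8 at 1.35 Å in the transition state. Set beside that second length are C7-C8 at 1.32 Å in the path's first minimum and C7-C8 at 1.49 Å at the path's product end. The new bond itself appears as C8-C2 at 1.53 Å at the product end of the path.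

So how high does the barrier lie? For the energies, barriers start from the minimum at the start of the path, in gas-phase electronic energy. OrbMol v2 (a neural network potential) provided geometries and energies. This step has a barrier of 5.8 kcal/mol. A single initial conformer underlies the barrier.

And where does the step finish? The computation yields a reaction energy of -30.1 kcal/mol between the minima at either end. The potential approximates ωB97M-V/def2-TZVPD.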